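The forecaster thought at once of a sigmatropic shift of an allyl vinyl ether running through a chair. Let us put the structure on the board and follow that thought. We have `c1ccc(O[C@@H:6]([O:1][CH:2]=[CH2:7])[CH:5]=[CH2:3])cc1`, and it goes to `c1ccc(O/[CH:6]=[CH:5]\[CH2:3][CH2:7][CH:2]=[O:1])cc1`. Reading the drawing: C6 carries three things, namely the phenoxy oxygen, the vinyl ether oxygen O1 and the vinyl group that starts at C5. O1 is bonded to C2, and C2 is doubly bonded to C7. Between the two drawings C7-C3 forms and O1-C6 breaks. Around them C2-O1 rises to a double bond, and C6-C5 rises to a double bond. C7-C2 drops to a single bond, and C5-C3 drops to a single bond. The six labelled atoms form the ring of the transition state, a chair.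

Now the forecaster's argument. The forecaster reasoned that the phenoxy oxygen on C6 should steady positive charge as the carbon-oxygen bond stretches. It reasoned further that the new double bond would be an enol ether tied to the aryl ring, so that the step should run strongly toward product. Both effects were expected to bring the barrier below that of an unsubstituted parent ether. The forecaster pictured a dissociative saddle point, with a stretched breaking bond and a forming carbon-carbon bond that would still be weak. The forecaster concluded that the transition state would be early, because it thought the step strongly exergonic and the new bond only weakly made.

We turn to the optimised saddle point, and we begin with geometry. For the new carbon-carbon contact we find C7-C3 measuring 2.48 Å at the transition state, against C7-C3 measuring 1.55 Å at the product end of the path. On that distance, the blind forecast of 2.45 Å for C7-C3 at the transition state came out 0.03 Å too short, which counts as a hit. The bond from C6 to the ether oxygen starts with O1-C6 measuring 1.42 Å at the reactant end of the path, and at the top of the path the structure has O1-C6 measuring 2.00 Å at the transition state. The forecast of 2.10 Å for O1-C6 came out 0.10 Å too long, which counts as a hit. The saddle point carries a single imaginary frequency of 357i cm-1, and in that motion we can ask how the two bonds share the stretching: of the stretching of the two forming and breaking bonds in the imaginary mode, C7-C3 makes up 49%.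

Next we ask how high the saddle point lies. A word on conventions before any energy goes on the board: barriers are counted from the reactant at its lowest located minimum; unless something else is named they are given in free energy (harmonic, 1 atm), in the gas phase, at ωB97M-V/def2-TZVP//B3LYP-D3(BJ)/def2-SVP. For the direction of the step, the calculation gives a reaction energy of -14.3 kcal/mol in free energy (harmonic, 1 atm) between the separate, relaxed molecules of the two sides at ωB97M-V/def2-TZVP//B3LYP-D3(BJ)/def2-SVP in the gas phase. We also want to see the spread among functionals: on the geometries optimised at B3LYP-D3(BJ)/def2-SVP, the saddle point's and those of the minima on both sides, the barrier in free energy (harmonic, 1 atm) above the reactant at its lowest located minimum in the gas phase comes to 24.7 kcal/mol at B3LYP-D3(BJ)/def2-SVP, 31.4 kcal/mol at M06-2X/6-311+G(d,p), 32.2 kcal/mol at M06-2X/6-31G(d), 30.1 kcal/mol at ωB97X-D/6-311+G(d,p) and 31.6 kcal/mol at ωB97M-V/def2-TZVP. For the height itself, the blind forecast of 25.0 kcal/mol for the barrier in free energy (harmonic, 1 atm) above the reactant at its lowest located minimum at ωB97M-V/def2-TZVP//B3LYP-D3(BJ)/def2-SVP in the gas phase came out 6.6 kcal/mol too low. As a side check on the medium, going from the gas phase to the SMD (solvation model based on density) continuum model of acetonitrile at B3LYP-D3(BJ)/def2-SVP, in electronic energy, moves the barrier, counted from the reactant at its lowest located minimum, by 0.9 kcal/mol, which counts as about the same.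

What remains is where along the way the transition state sits, and for that we need bond orders. Our bookkeeping is this: the charges are IAO charges and the bond orders are of Wiberg's kind, in the IAO basis, at B3LYP-D3(BJ)/def2-SVP. In those terms the chair has an O1-C6 bond order of 0.35 at the transition state and a C7-C3 bond order of 0.26. Expressed as progress, O1-C6 has made 63% of its change in bond order, while C7-C3 has made 27% of its change in bond order. The four bonds around the ring that only change order can be read in pairs. On the vinyl ether side we see a C2-O1 bond order of 1.37 and a C7-C2 bond order of 1.56. On the allyl side we see a C6-C5 bond order of 1.29 and a C5-C3 bond order of 1.60. Averaging the two bonds that form and break, on average the two forming and breaking bonds stand at 45% of their change in bond order. Regarding the position of the saddle point, the blind forecast that the transition state would be early does not hold: the transition state is central.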